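Question: in the step `COC(=O)[C:8]#[N+:4][N-:6]C.CC(=O)OCC[C:5]#[CH:1]>>COC(=O)[c:8]1[n:4][n:6](C)[cH:1][c:5]1CCOC(C)=O`, what is each molecule, and which atoms become bonded to which?

Answer: in `C[N-:6][N+:4]#[C:8]C(=O)OC` a methyl ester group sits on C8 and a methyl group sits on N6, with N4 between them; N4 bears the formal positive charge and N6 the formal negative charge. In `[CH:1]#[C:5]CCOC(C)=O` C1 is the terminal alkyne carbon and carries a hydrogen, and C5 carries a two-carbon chain that ends in an acetate ester.

The step drawn here, read from left to right, is a 1,3-dipolar cycloaddition of a nitrile imine to an alkyne.

In the nitrile imine, C8 is triply bonded to N4, and N4 is singly bonded to N6. In the alkyne, C5 is triply bonded to C1. The product side holds one molecule, `COC(=O)[c:8]1[n:4][n:6](C)[cH:1][c:5]1CCOC(C)=O`, a pyrazole. The new bond C8-C5 joins the ester-bearing carbon of the nitrile imine to the chain-bearing carbon of the alkyne. The new bond N6-C1 joins the methylated nitrogen to the carbon that bears the hydrogen. These two bonds close a ring of five atoms, in which N4 is the one atom with no substituent. The ester group and the chain stand on neighbouring ring atoms, as do the methyl group and the hydrogen. Both triple bonds are gone on the product side, and the formal charges on N4 and N6 are gone with them.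

A reaction energy is the difference between the separate, relaxed molecules of the two sides; the geometries come from B3LYP-D3(BJ)/def2-SVP and stay the same at both levels; all energies are electronic energies in the gas phase. From B3LYP/def2-SVP to B3LYP-D3(BJ)/def2-SVP this step's reaction energy goes from -104.6 kcal/mol to -115.8 kcal/mol: a shift of -11.2 kcal/mol. Over 384 counted steps of this class, the median shift is -7.7 kcal/mol and eight of ten fall between -9.7 kcal/mol and -5.3 kcal/mol; among those counted, this step lies under that span. On a further step of the class, its reaction energy at B3LYP/def2-SVP less 7.7 kcal/mol stands for the one at B3LYP-D3(BJ)/def2-SVP, usually to within 2.4 kcal/mol, that span's farthest reach from its median; it is the shift's spread that the margin measures: how near either level comes to the true value is another matter. Worked on this step, -104.6 kcal/mol less 7.7 kcal/mol makes -112.3 kcal/mol; the calculation at B3LYP-D3(BJ)/def2-SVP has -115.8 kcal/mol, a gap of 3.5 kcal/mol, outside the margin.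

How often such an estimate holds was counted on some computed cases of the class; for further cases it may hold less often.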